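In `N#C[C:11]1=[CH:1][C@@H:8]2[CH:6]=[CH:5][C@@:9]1(Cl)[CH2:2][CH2:7]2>>N#C[c:11]1[c:9](Cl)[cH:5][cH:6][cH:8][cH:1]1.[CH2:7]=[CH2:2]`, the bonds that have to break are C9-C2 and C8-C7. The step drawn here, read from left to right, is a retro-Diels-Alder loss of an alkene from a bicyclooctadiene to an arene.

What is the reactant? It is a bicyclic diene with bridgehead carbons C8 and C9, joined by three two-carbon bridges: C1 and C11, C6 and C5, C7 and C2.

What sits at the reacting atoms? C9 carries chlorine and C8 carries a hydrogen. C2 and C7 are the two methylene carbons of the saturated bridge. In one unsaturated bridge, C1 and C11 share a double bond, and C11, bonded to C9, bears the cyano group. In the other, C5 and C6 share a double bond, with C5 bonded to C9 and C6 bonded to C8.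

What leaves? The bridge of C2 and C7 departs as ethene, and C7-C2 rises to a double bond. No bond forms between atoms that stand apart in the reactant.

What becomes of the other six carbons? C9, C5, C6, C8, C1 and C11 make up the benzene ring of the product, with chlorine and the cyano group on neighbouring carbons. C9-C5, C9-C11, C6-C8 and C8-C1, single in the reactant, gain double-bond character. C5-C6 and C1-C11, double in the reactant, become bonds of that benzene ring.

The geometries are those optimised in the gas phase, and a solvent model enters by single-point energies on them; the level is B3LYP-D3(BJ)/def2-SVP throughout, and the kind of energy is electronic; a barrier is counted from the reactant at its lowest located minimum. This step has a barrier of 29.3 kcal/mol in the gas phase and one of 29.5 kcal/mol in a conductor-like polarizable continuum model of acetonitrile: a change of +0.2 kcal/mol. Among the steps counted for the class, 158 in all, the shift of the barrier has -0.7 kcal/mol as its median and -1.2 kcal/mol to -0.1 kcal/mol as the span of eight in ten; this step, itself counted, lies above that span. Should a further step of the class come up, the barrier in the gas phase less 0.7 kcal/mol serves as the estimate of the one in the conductor-like model of acetonitrile, plus or minus 0.6 kcal/mol, the farthest that the span runs from its median; the margin is as wide as the shift scatters in the class and says nothing of a model's accuracy; the margin of this class is larger than half of its median shift (0.6 kcal/mol against 0.7 kcal/mol): in eight of ten counted steps the barrier shifts the same way, by -1.2 kcal/mol at one end and -0.1 kcal/mol at the other. For the step at hand, 29.3 kcal/mol less 0.7 kcal/mol gives 28.6 kcal/mol, beside 29.5 kcal/mol computed in the conductor-like model of acetonitrile, a distance of 0.9 kcal/mol, outside the margin; with nothing taken off the gap would be 0.2 kcal/mol: on this step the rule does worse than leaving the barrier as it is.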